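Cyanomethyl member: `N#CC[C:4]#[N+:3][S-:7].CO/[CH:8]=[CH:9]/C=O>>CO[C@@H:8]1[S:7][N:3]=[C:4](CC#N)[C@H:9]1C=O`

Methyl member: `C[C:4]#[N+:3][S-:7].CO/[CH:8]=[CH:9]/C=O>>CO[C@H:8]1[S:7][N:3]=[C:4](C)[C@@H:9]1C=O`

Taken from left to right as drawn, the one reaction is a 1,3-dipolar cycloaddition of a nitrile sulfide to an alkene and so is the other.

The one change between the two: the cyanomethyl member has a cyanomethyl group on C4, and the methyl member has a methyl group there. The rest of these notes on the drawings goes for both members. Left-hand side, two molecules. One is the nitrile sulfide, the chain C4, N3, S7, with a triple bond C4-N3, a formal positive charge on N3 and a formal negative charge on S7. The other is the alkene, with a methoxy group on C8, an aldehyde group on C9 and a double bond C9-C8. Right-hand side, one molecule with a five-membered ring. Going round that ring: S7, N3, C4, C9, C8. New on the right: C4-C9 and S7-C8, two bonds the left-hand side lacks. C9-C8 drops to a single bond. C4-N3 is triple on the left and double on the right, and the formal charges on N3 and S7 are gone. No bond is lost outright. The varied group is bonded directly to C4, an atom whose bonds change, on both sides: on the left at the end of the nitrile sulfide chain, on the right as a substituent on the ring at C4.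

At neither level is a structure relaxed again: reactants and products stand as optimised at B3LYP-D3(BJ)/def2-SVP; neither the kind of energy nor the medium changes: each number is an electronic reaction energy in the gas phase; one definition serves both members: right-hand side less left-hand side, taken between the separate, relaxed molecules of the two sides; lower means more negative or less positive, and a lower member is named only where the two differ by more than 1.0 kcal/mol.

Taken at B3LYP-D3(BJ)/def2-SVP, the reaction energy is -40.5 kcal/mol in the cyanomethyl member's case and -32.6 kcal/mol in the methyl member's; the difference comes to 7.9 kcal/mol, and the lower value belongs to the cyanomethyl member.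

For the reaction energy at ωB97M-V/def2-TZVP the calculation returns -49.6 kcal/mol for the cyanomethyl member and -40.8 kcal/mol for the methyl member: the cyanomethyl member is lower in reaction energy by 8.8 kcal/mol.

Subtracting the cyanomethyl member's reaction energy from the methyl member's gives the energy of a formal exchange: the methyl member's reaction forwards, the cyanomethyl member's backwards.

On going from B3LYP-D3(BJ)/def2-SVP to ωB97M-V/def2-TZVP the reaction energy of the cyanomethyl member shifts by -9.1 kcal/mol, the one of the methyl member by -8.2 kcal/mol; the difference was +7.9 kcal/mol and becomes +8.8 kcal/mol: a change of 0.9 kcal/mol.

In this class, where 1,131 pairs of 621 reactions are counted, the median shift of a reaction energy is 7.4 kcal/mol in size, the median change of a difference 0.5 kcal/mol; eight in ten differences change by 1.1 kcal/mol or less; ranking is possible at B3LYP-D3(BJ)/def2-SVP for 879 pairs: at ωB97M-V/def2-TZVP the ranking comes out the same in 798, opposite in none, too close to call in 81; that count includes this pair.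

If the pair is a new one of this class, the difference at B3LYP-D3(BJ)/def2-SVP is kept as the estimate at ωB97M-V/def2-TZVP, with 1.1 kcal/mol either way covering eight cases out of ten; of the 879 ranked pairs the ranking survives in 798; for a single reaction energy the median shift is 7.4 kcal/mol, two times the difference's 0.5 kcal/mol or more; the accuracy of either level is not what these counts test.

This pair's own difference changes by 0.9 kcal/mol between the two settings, within the rule's 1.1 kcal/mol; the ranking is the same both times: the cyanomethyl member lies lower at B3LYP-D3(BJ)/def2-SVP and at ωB97M-V/def2-TZVP.

How often such an estimate holds was counted on some computed cases of the class; for further cases it may hold less often.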